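`O=Cc1cccc([C:1]#[N+:6][S-:2])c1.C[CH:3]=[CH2:5]`

Both reactions use the same aromatic partner, `O=Cc1cccc([C:1]#[N+:6][S-:2])c1`: a benzene ring carrying an aldehyde and, in the meta position, a carbon C1 triple-bonded to a positively charged N6, which in turn holds a negatively charged S2. Both also use an alkene with a bare methylene end, C5, double-bonded to C3. The aldehyde stays untouched as drawn. The methyl case looks like this: `O=Cc1cccc([C:1]#[N+:6][S-:2])c1.C[CH:3]=[CH2:5]>>C[C@H:3]1[C:1](c2cccc(C=O)c2)=[N:6][S:2][CH2:5]1`. C1-C3 forms and S2-C5 forms, C1-N6 goes from triple to double, and C3-C5 drops to a single bond. The product has a five-membered ring.

Only one thing changes between the two reactions: the group on C3. In the methyl member it is a methyl group. In the methoxy member, with `[CH2:5]=[CH:3]OC` as the alkene, it is a methoxy group. That group sits right on a carbon that gains a bond, and one atom away from C5, the carbon that picks up sulfur.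

Two things are open for a chemist choosing between these alkenes. What does the swap do to the barrier? And what does it do to the two new bonds at the transition state, the one on the substituted carbon and the one on the methylene end?

The barrier comes up now. Barriers are counted from the separated molecules; unless something else is named they are given in electronic energy, in the gas phase, at ωB97M-V/def2-TZVP//B3LYP-D3(BJ)/def2-SVP. In the calculation, going from the methoxy member to the methyl member lowers the barrier in electronic energy above the separated molecules at ωB97M-V/def2-TZVP//B3LYP-D3(BJ)/def2-SVP in the gas phase by 2.6 kcal/mol, from 12.5 kcal/mol to 9.9 kcal/mol. For comparison, the calculation also has it that the barrier in electronic energy above the separated molecules at B3LYP-D3(BJ)/def2-SVP in the gas phase for the methyl member, 5.4 kcal/mol, is lower than that for the methoxy member, 7.4 kcal/mol.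

Now the transition states, one bond at a time. Start at the carbon that carries the group. There the optimised structures show that C1-C3 at the transition state of the methoxy member, 2.20 Å, is shorter than that bond at the transition state of the methyl member, 2.28 Å. Then comes the methylene end, one atom away from the group. At that end, S2-C5 at the transition state of the methyl member, 2.74 Å, is longer than that bond at the transition state of the methoxy member, 2.67 Å.

How far have the new bonds come overall? Bond orders are Wiberg bond orders in the IAO basis, at B3LYP-D3(BJ)/def2-SVP. On that measure, the two members are about the same in the mean share of their change in bond order that the two forming bonds have made and the synchronicity, all at the transition state. Along the path, the transition state is early in both members. The step ends at the ring, and here the reaction energy in electronic energy between the separate, relaxed molecules of the two sides at ωB97M-V/def2-TZVP//B3LYP-D3(BJ)/def2-SVP in the gas phase for the methyl member, -53.8 kcal/mol, is lower than that for the methoxy member, -49.0 kcal/mol.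

Back to the distances: how does the S2-C5 length at the transition state go with the barrier?

In this pair the lower barrier in electronic energy above the separated molecules at ωB97M-V/def2-TZVP//B3LYP-D3(BJ)/def2-SVP in the gas phase goes with the longer S2-C5 distance at the transition state.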